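Let us start with what the forecaster could see: the structures, the bonds that change, the level, the medium and the question. It could see no number from the calculation. So we write on the board what it had in front of it: `[CH3:5][OH:1].c1coc([C:7](C2CC2)=[O:3])c1>>[CH2:5]=[O:1].c1coc([C@H:7](C2CC2)[OH:3])c1`. As drawn, from left to right, this step is an uncatalysed transfer of two hydrogens from an alcohol to a carbonyl group. Partner A is `[CH3:5][OH:1]`, which bears H1, O1, C5 and H5, and partner B is `[O:3]=[C:7](c1ccco1)C1CC1`, which bears O3 and C7.

Reading the drawing from left to right, H5 moves from C5 to C7, and H1 moves from O1 to O3. H5-C7 and H1-O3 form, H5-C5 and O1-H1 break, C5-O1 rises to a double bond and C7-O3 drops to a single bond. On partner B, C7 carries the furyl group and the cyclopropyl group.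

Now we follow the forecaster's reasoning. The forecaster reasoned that a direct transfer would be intrinsically difficult with no metal or acid to polarise the carbonyl. It thought the furyl and cyclopropyl groups would release electrons toward C7 and raise the cost of hydride arrival. The forecaster judged partner A to be a weak hydride donor. The step should then be somewhat uphill in energy. The forecaster reasoned that this would push the transition state past the midpoint, yet it concluded that the transition state would be central overall. The forecaster inferred the height of the barrier from neutral double hydrogen shifts of this kind. For the geometry, the proton transfer between the oxygens was expected to run ahead of the hydride transfer. The forecaster pictured H1 roughly shared between O1 and O3 and slightly closer to O3.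

We now leave the board sketch and turn to the calculation. The level is ωB97M-V/def2-TZVP//B3LYP-D3(BJ)/def2-SVP in the gas phase and the energies are given in electronic energy, unless something else is named; a barrier is counted from the complex of the two partners. The transition state has a single imaginary frequency of 1258i cm-1, and along the path the bonds change in one stage.

Let us begin with the energy, and with what it costs to bring the two partners into shape. In the calculation, the 63.5 kcal/mol of electronic energy to distort partner A, the 17.8 kcal/mol of electronic energy to distort partner B and the electronic interaction energy of -54.9 kcal/mol between them add up to the barrier of 26.4 kcal/mol in electronic energy above the separated molecules at B3LYP-D3(BJ)/def2-SVP in the gas phase. Now we count from the complex. The calculation gives a 42.2 kcal/mol barrier in electronic energy above the complex of the two partners at ωB97M-V/def2-TZVP//B3LYP-D3(BJ)/def2-SVP in the gas phase. The blind forecast of 42.0 kcal/mol for the barrier in electronic energy above the complex of the two partners at ωB97M-V/def2-TZVP//B3LYP-D3(BJ)/def2-SVP in the gas phase was 0.2 kcal/mol too low, which counts as a hit.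

Next we look at H1, the hydrogen moving between the two oxygens. The optimised structure has an H1-O3 distance of 1.10 Å at the transition state. The forecast of 1.15 Å for H1-O3 was 0.05 Å too long, which counts as a hit. On the other side of H1 we find an O1-H1 distance of 0.97 Å at the reactant end of the path, then an O1-H1 distance of 1.30 Å at the transition state. The forecast of 1.25 Å for O1-H1 was 0.05 Å too short, which counts as a hit.

Over on the carbon side, H5 stands between two carbons, with an H5-C7 distance of 1.36 Å and an H5-C5 distance of 1.34 Å.

That leaves the question of what the transition state looks like as a whole. By bond order is meant the Wiberg bond order in the IAO basis, by charge the IAO charge, at B3LYP-D3(BJ)/def2-SVP. Around H1 the computed structure has an H1-O3 bond order of 0.54 at the transition state and an O1-H1 bond order of 0.33. Around H5 we read an H5-C7 bond order of 0.44 and an H5-C5 bond order of 0.47. Charge moves between the partners as well: partner A has given up 0.17 e of charge at the transition state, and partner B has taken up 0.17 e of charge at the transition state. Put on a common scale, H1-O3 stands at 65% of its change in bond order at the transition state, and O1-H1 stands at 64% of its change in bond order. On the carbon side, H5-C7 stands at 48% of its change in bond order, and H5-C5 stands at 51% of its change in bond order. The four forming and breaking bonds have made 57% of their change in bond order on average. The blind forecast that the transition state would be central holds: this is a central transition state.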